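`C[C@H:9](c1ccc([N+](=O)[O-])cc1)[c:8]1[n:7][o:4][c:6](=O)[o:5]1`

Which groups sit at the reacting atoms? C9 carries a methyl group, a hydrogen and a benzene ring with a nitro group para to C9. Its fourth bond is to C8, a carbon of the ring on the left of the reaction: `C[C@H:9](c1ccc([N+](=O)[O-])cc1)[c:8]1[n:7][o:4][c:6](=O)[o:5]1>>C[C@H:9](c1ccc([N+](=O)[O-])cc1)[N:7]=[C:8]=[O:5].O=[C:6]=[O:4]`.

As drawn, from left to right, this step is a loss of carbon dioxide from a dioxazolone to an isocyanate (the Lossen type).

What is the molecule on the left? It is the dioxazolone, and its ring has five atoms. C8 has N7 and O5 as ring neighbours. N7 is bonded to O4, and C6 closes the ring between O4 and O5. C6 also bears a carbonyl oxygen outside the ring.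

What stands on the right? There are two molecules, the isocyanate and carbon dioxide. N7, C8 and O5 make up the chain of the isocyanate group, which is bonded to C9 through N7. The benzene ring with its nitro group and the methyl group are on C9 here as well. O4, C6 and the carbonyl oxygen make up carbon dioxide.

Which bonds are gone? Three bonds break: C9-C8, N7-O4 and C6-O5. The last two of these open the ring at two places and separate C6 and O4 from the rest of the molecule.

Which bond is new? C9-N7 forms, and C9 passes from C8 to N7.

What becomes of the bonds that remain? C8-O5 rises to a double bond in the isocyanate. O4-C6 rises to a double bond in carbon dioxide.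

A reaction energy is the difference between the separate, relaxed molecules of the two sides; the energies are electronic, in the gas phase; one set of geometries, optimised at B3LYP-D3(BJ)/def2-SVP, serves both levels. For this step the calculation gives a reaction energy of -44.8 kcal/mol at B3LYP/def2-SVP and of -40.9 kcal/mol at B3LYP-D3(BJ)/def2-SVP; the shift is +3.9 kcal/mol. Within the class, over 256 counted steps, the shift has a median of +3.5 kcal/mol, eight of ten from +3.2 kcal/mol to +4.2 kcal/mol; this step, one of those counted, lies inside that span. Given a further step of the class, add 3.5 kcal/mol to its reaction energy at B3LYP/def2-SVP to estimate the one at B3LYP-D3(BJ)/def2-SVP, allowing 0.7 kcal/mol (how far the span above reaches from its median); the margin tells how well the one level can stand in for the other in this class, not how accurate either is. On this step: -44.8 kcal/mol plus 3.5 kcal/mol gives -41.3 kcal/mol; at B3LYP-D3(BJ)/def2-SVP the calculation gives -40.9 kcal/mol; 0.4 kcal/mol apart, inside the margin.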